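`O=[C:8]1[CH2:4][C@@H:1](c2ccccc2Cl)[O:5]1`

Two bonds have to break, C4-C1 and O5-C8, in the step `O=[C:8]1[CH2:4][C@@H:1](c2ccccc2Cl)[O:5]1>>O=[C:8]=[CH2:4].Clc1ccccc1[CH:1]=[O:5]`.

The step drawn here, read from left to right, is a [2+2] cycloreversion of a beta-lactone to a ketene and a carbonyl compound.

What is the molecule on the left? It is the beta-lactone `O=[C:8]1[CH2:4][C@@H:1](c2ccccc2Cl)[O:5]1`, a four-membered ring of C8, C4, C1 and O5. C8 is the carbonyl carbon of its ester group, and O5 is the ring oxygen of that group.

What stands on the right? There are two separate molecules. One is ketene, `[CH2:4]=[C:8]=O`, which holds C8 and C4. The other is ortho-chlorobenzaldehyde, `[O:5]=[CH:1]c1ccccc1Cl`, which holds C1 and O5.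

What is new on the product side? No bond joins two atoms that were unbonded in the ring. C4-C8 rises to a double bond, and C1-O5 rises to a double bond.

What sits at the reacting atoms? C1 bears one hydrogen and a benzene ring with chlorine in the ortho position. It is the one stereocentre of the lactone, and as the aldehyde carbon it is a stereocentre no longer. C4 is a methylene group, which becomes the methylene end of the ketene. C8 bears the carbonyl oxygen outside the ring.

The level is B3LYP-D3(BJ)/def2-SVP in the gas phase, for geometries and harmonic frequencies too; the class is one in which one molecule becomes two; the two reaction energies told here are taken between the separate, relaxed molecules of the two sides, as the product side's energy less the reactant side's.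

The correction of this step is -5.2 kcal/mol: its reaction energy is 29.3 kcal/mol in electronic energy and 24.1 kcal/mol with zero-point energy.

The correction is a change in zero-point energy, the energy that every vibration keeps even at absolute zero: one molecule ends as two, so some vibrations have turned into free motion, and the product side holds less zero-point energy.

Taking every class together, over 8,144 computed steps in which one molecule becomes two, none larger than 24 non-hydrogen atoms, around a median of -3.8 kcal/mol, four in five of the corrections lie from -5.0 kcal/mol to -2.4 kcal/mol; for any such step of a class not counted here: take 3.8 kcal/mol off its electronic reaction energy; margin 1.4 kcal/mol.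

Set apart as this class, 167 counted steps show a median correction of -5.1 kcal/mol, with -5.8 kcal/mol to -4.6 kcal/mol for four in five; this step lies inside that range.

The reaction energy with zero-point energy of a further step of this class is estimated by its electronic reaction energy less 5.1 kcal/mol, the margin being 0.7 kcal/mol, as far as that range reaches from the median; a margin here is on the correction alone, not on the reaction energy's own accuracy.

Here the rule by the count of molecules yields 25.5 kcal/mol and the calculation 24.1 kcal/mol: a gap of 1.4 kcal/mol, inside that rule's margin of 1.4 kcal/mol.

With the class's median instead, 29.3 kcal/mol less 5.1 kcal/mol makes 24.2 kcal/mol, 0.1 kcal/mol away from the computed 24.1 kcal/mol, inside the class's margin of 0.7 kcal/mol; of the two the class's rule lands nearer.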